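Question: for the rearrangement `Clc1cccc([C@H:7]([CH:8]=[CH2:6])[O:1][C:3]#[N:5])c1>>Clc1cccc(/[CH:7]=[CH:8]\[CH2:6][N:5]=[C:3]=[O:1])c1`, how high is the barrier, and how does the number differ among the levels applied to the same set of optimised structures?

At the saddle point the reacting atoms O1, C3, N5, C6, C8 and C7 form a ring of six atoms. In the reactant `Clc1cccc([C@H:7]([CH:8]=[CH2:6])[O:1][C:3]#[N:5])c1` the carbon C7 carries the chlorophenyl group, the vinyl group made of C8 and C6, and the oxygen O1 of the cyanate group. The far end of that group is the nitrogen N5, and the far end of the vinyl group is the methylene carbon C6. One bond forms and one breaks. N5-C6 forms. O1-C7 breaks. Around the ring the other four bonds change their order. C7-C8 rises to a double bond, and C8-C6 drops to a single bond. C3-O1 rises to a double bond. N5-C3, drawn triple in the cyanate, is drawn double in the product. The product `Clc1cccc(/[CH:7]=[CH:8]\[CH2:6][N:5]=[C:3]=[O:1])c1` is an isocyanate bound through N5 to the methylene carbon C6, and the new double bond between C7 and C8 is attached to the aryl ring.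

The saddle point and the minima on both sides were optimised at B3LYP-D3(BJ)/def2-SVP in the gas phase; every other level is a single point on those structures. Three things are open. How high is the saddle point above the reactant? Where does the product lie? What does each other level give for the same step?

As a convention, energies are given in electronic energy at B3LYP-D3(BJ)/def2-SVP in the gas phase, unless something else is named, and a barrier is counted from the reactant at its lowest located minimum. At the geometry's own level the calculation finds a 12.3 kcal/mol barrier in electronic energy above the reactant at its lowest located minimum at B3LYP-D3(BJ)/def2-SVP in the gas phase. The step comes with a reaction energy in electronic energy between the separate, relaxed molecules of the two sides at B3LYP-D3(BJ)/def2-SVP in the gas phase that comes to -33.5 kcal/mol.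

The other basis set with this same functional comes next, and it yields a 10.8 kcal/mol barrier in electronic energy above the reactant at its lowest located minimum at B3LYP-D3(BJ)/6-31G(d)//B3LYP-D3(BJ)/def2-SVP in the gas phase. As for the shift, set against B3LYP-D3(BJ)/def2-SVP, B3LYP-D3(BJ)/6-31G(d)//B3LYP-D3(BJ)/def2-SVP lowers the barrier, counted from the reactant at its lowest located minimum, by 1.5 kcal/mol, both in electronic energy in the gas phase. Its companion number is a reaction energy in electronic energy between the separate, relaxed molecules of the two sides at B3LYP-D3(BJ)/6-31G(d)//B3LYP-D3(BJ)/def2-SVP in the gas phase that comes to -30.8 kcal/mol.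

Then the next level by name, which has a 20.3 kcal/mol barrier in electronic energy above the reactant at its lowest located minimum at M06-2X/def2-TZVP//B3LYP-D3(BJ)/def2-SVP in the gas phase. Here, set against B3LYP-D3(BJ)/def2-SVP, M06-2X/def2-TZVP//B3LYP-D3(BJ)/def2-SVP raises the barrier, counted from the reactant at its lowest located minimum, by 8.0 kcal/mol, both in electronic energy in the gas phase. For the two sides of the step this single point returns a reaction energy in electronic energy between the separate, relaxed molecules of the two sides at M06-2X/def2-TZVP//B3LYP-D3(BJ)/def2-SVP in the gas phase that comes to -26.9 kcal/mol.

The remaining level puts the saddle point at a 17.1 kcal/mol barrier in electronic energy above the reactant at its lowest located minimum at ωB97X-D/6-311+G(d,p)//B3LYP-D3(BJ)/def2-SVP in the gas phase. With it goes a reaction energy in electronic energy between the separate, relaxed molecules of the two sides at ωB97X-D/6-311+G(d,p)//B3LYP-D3(BJ)/def2-SVP in the gas phase that comes to -31.0 kcal/mol. In this case, set against B3LYP-D3(BJ)/def2-SVP, ωB97X-D/6-311+G(d,p)//B3LYP-D3(BJ)/def2-SVP raises the barrier, counted from the reactant at its lowest located minimum, by 4.8 kcal/mol, both in electronic energy in the gas phase.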